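The bonds that have to be made and broken can be read from `CC/[CH:8]=[CH:1]/C(=[OH+])/[CH:7]=[CH:9]/C(F)(F)F>>CC[C@@H:8]1[CH+:1]C(O)=[CH:7][C@H:9]1C(F)(F)F`. The step drawn here, read from left to right, is a Nazarov cyclisation. C8-C9 is the one bond to be made, between two carbons that share no bond in the reactant and stand at opposite ends of the five-carbon chain C8, C1, the central carbon, C7, C9. No sigma bond of the reactant is broken as drawn; the other changes are changes of bond order. The reactant is a protonated divinyl ketone with one positive formal charge. Its central carbon is double-bonded to an oxygen that holds a hydrogen and the positive charge, and it is singly bonded to C1 and to C7. C1 is joined to C8 by a double bond, and C7 is joined to C9 by a double bond. Each of these four carbons carries one hydrogen. The substituents stand at the ends of the chain: C8 bears an ethyl group, and C9 bears a trifluoromethyl group. C8-C1 drops to a single bond. C7-C9 drops to a single bond. In the product, the new C8-C9 bond closes a five-membered carbocycle of C8, C1, the central carbon, C7 and C9. The central carbon now bears a hydroxyl group and a double bond to C7, and C1 bears one hydrogen and the positive charge. C8 and C9 are now stereocentres, each with one hydrogen and its substituent. The geometries come from B3LYP-D3(BJ)/def2-SVP; the barriers, electronic energies in the gas phase, count from the reactant at its lowest located minimum. Between B3LYP-D3(BJ)/def2-SVP and B3LYP-D3(BJ)/def2-TZVP this step's barrier moves by +0.9 kcal/mol: from 22.6 kcal/mol to 23.5 kcal/mol. Among the 133 steps of its class computed alike the median move is -0.4 kcal/mol; between -1.4 kcal/mol and +0.2 kcal/mol lie eight of ten: this step lies over the upper end of that span. The class's median move, -0.4 kcal/mol, is small: what counts on a next step of this class computed alike is the allowance: the barrier at B3LYP-D3(BJ)/def2-SVP with the median added came within 1.0 kcal/mol of the barrier at B3LYP-D3(BJ)/def2-TZVP in eight of ten or more of these steps. For this step the sum is 22.2 kcal/mol and the barrier at B3LYP-D3(BJ)/def2-TZVP 23.5 kcal/mol: 1.3 kcal/mol apart, outside the allowance; taken as it is, the barrier at B3LYP-D3(BJ)/def2-SVP misses that at B3LYP-D3(BJ)/def2-TZVP by 0.9 kcal/mol; this step is one of the 133 steps counted.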